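`C[C@H:1]1[O:2][CH:3]=[C:6]1c1ccncc1`

Which bonds have to be made and broken among the labelled atoms C1, O2, C3 and C6 in `C[C@H:1]1[O:2][CH:3]=[C:6]1c1ccncc1>>C/[CH:1]=[C:6](/c1ccncc1)[CH:3]=[O:2]`? As drawn, from left to right, this step is a four-electron ring opening of a 2H-oxete.

Start with the reactant. What do you have on the left? A ring of four atoms, joined in the sequence C1, O2, C3, C6 and back to C1. The oxygen O2 is held in the ring by two single bonds, O2-C1 and O2-C3. C3-C6 is the double bond of the ring, and C6-C1 is a single bond. What sits on these atoms? C1 is the saturated ring carbon: it bears a methyl group and one hydrogen, and it is a stereocentre as drawn. O2 bears nothing beyond its two ring bonds. C3 bears one hydrogen. C6 bears no hydrogen; its substituent is a pyridine ring, attached through the carbon opposite the pyridine nitrogen.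

Now the changes. Which bond is lost outright? O2-C1 breaks, and it is the one bond between these atoms that is cut. O2-C3 rises to a double bond. C6-C1 rises to a double bond. C3-C6 drops to a single bond. Does a link appear between atoms that were unbonded? No: each of the other three changes is a change of order on a bond already present in the reactant.

What is new on the right? The four-membered ring is gone, and the molecule is an open-chain aldehyde with its carbonyl group at C3. C1 is no longer a stereocentre, and the new carbon-carbon double bond carries, as drawn, the methyl group and the aldehyde carbon on the same side.

In this class one molecule passes through the saddle point; level, geometries and harmonic frequencies: B3LYP-D3(BJ)/def2-SVP, gas phase; both barriers count from the reactant at its lowest located minimum. Added here is the change in zero-point energy, the energy that a molecule's vibrations keep even at absolute zero. A correction of -1.9 kcal/mol leads from 27.8 kcal/mol in electronic energy to 25.9 kcal/mol with zero-point energy. 212 reactions of the class are counted: their median correction is -1.8 kcal/mol, and four of five run from -2.0 kcal/mol to -1.3 kcal/mol. What to try on a further reaction of the class: take off 1.8 kcal/mol, allow a margin of 0.5 kcal/mol; at least four cases in five stayed inside that. For this reaction the median correction gives 26.0 kcal/mol, the computed barrier 25.9 kcal/mol: a gap of 0.1 kcal/mol, inside the margin.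

How often such an estimate holds was counted on some computed cases of the class; for further cases it may hold less often.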